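A: The step as drawn is `O=c1c(c[nH]c([c:7]1[O-:8])C(N)=O)C(=O)NCc1ccc(cc1)F.[CH3:1][Br:9]>>c1(c(=O)[c:7](c(C(=O)N)[nH]c1)[O:8][CH3:1])C(NCc1ccc(F)cc1)=O.[Br-:9]`. In the reactant, O8 carries the formal negative charge and sits on the ring carbon C7. The two ring neighbours of C7 are the ring carbonyl carbon and the carbon that bears the primary amide.

B: And the bromomethane?

A: C1 carries three hydrogens and Br9. That carbon has no other substituent.

B: Which bonds change as drawn?

A: O8-C1 forms and C1-Br9 breaks. In the product, O8 carries the methyl group and Br9 stands alone as bromide. What happens here is an SN2 attack on an alkyl halide by an aryloxide.

B: How high is the barrier of this step? Does one number say it all, and which kind of energy and which zero belong to that number?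

A: One convention comes first: counting starts at the separate molecules, in gas-phase electronic energy, where nothing else is named. The neural network potential OrbMol v2 provided both geometries and energies. For this step the computation yields a barrier of 9.9 kcal/mol, in electronic energy, above the separate molecules. The path started from a single starting conformer.

B: That figure leaves out the vibrations. What does free energy make of the same saddle point?

A: Free energy here uses the treatment of low modes after Grimme. That treatment places each vibration between a plain oscillator and a free rotor, the softer the vibration the closer to the rotor. On that treatment this step shows a barrier of 22.2 kcal/mol, in free energy (low modes treated after Grimme, at 298 K and 1 atm), above the isolated molecules.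

B: How far apart do the two kinds of energy lie?

A: The barrier measured from the isolated molecules grows by 12.3 kcal/mol once free energy is used instead of electronic energy.

B: Two partners also offer a second zero. How high is the barrier on that one?

A: The same saddle point now stands at a barrier of 19.8 kcal/mol, in electronic energy, above the complex of the two partners. From the complex of both partners the electronic barrier is 9.9 kcal/mol higher than from the separate molecules.

B: And in free energy, on that second zero?

A: There this step has a barrier of 21.0 kcal/mol, in free energy, above the two partners' complex. The potential was fitted to ωB97M-V/def2-TZVPD.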